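`CC(C)(C)O[C:3]1=[CH:5][CH2:6][N:4]=[N:7][C@@H:8]1C`

Which groups sit on the atoms that react? C3 carries a tert-butoxy group through its oxygen and is joined by a double bond to C5, which bears one hydrogen. C8, the neighbour of C3, carries a methyl group and one hydrogen and is a stereocentre. C6, the neighbour of C5, is a plain methylene with no substituent. N4 and N7 share a double bond; N7 is bonded to C8, and N4 to C6. The drawn ring has six members, four of them carbon and two of them nitrogen.

What does the drawing make of this ring? The step as drawn is `CC(C)(C)O[C:3]1=[CH:5][CH2:6][N:4]=[N:7][C@@H:8]1C>>CC(C)(C)O/[C:3](=[CH:8]/C)[CH:5]=[CH2:6].[N:7]#[N:4]`. The step drawn here, read from left to right, is a retro-Diels-Alder loss of dinitrogen from a 3,6-dihydropyridazine to a diene.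

Which bonds are involved? Reading the two sides against each other settles that. C8-N7 and C6-N4 break, so the ring opens in two places and the two nitrogens leave as one molecule. C8-C3 and C5-C6 rise to double bonds, and C3-C5 drops to a single bond. N4-N7 ends up as the triple bond of dinitrogen. The tert-butoxy group stays on C3 and the methyl group stays on C8, and these two carbons share a double bond on the right side of the drawing.

Where on the path should the transition state lie? The forecaster reasoned that forming the triple bond of dinitrogen would make the step strongly downhill. It concluded that the transition state should be early.

Would both carbon-nitrogen bonds go at once? The forecaster argued that C8 would have help as C8-N7 loosened. It held that the methyl group on C8 and the oxygen acting through C3 should both ease the change there, but it was probably mistaken about the oxygen, whose donation through the C3-C5 double bond would help at C6 rather than at C8. On the forecaster's doubtful premise, C6 would have no such help. It expected C8-N7 to stretch ahead of C6-N4. It pictured the two cleavages as one continuous motion through a single transition state. The path should then run in one stage.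

And the height of the barrier? The forecaster thought the cyclic transition state would cost energy to reach, and it reasoned that the alkoxy group and the driving force would lower the barrier.

Now to the calculation. Three things are to be settled along the path: where the summit stands, how high it is, and how the two breaking bonds keep time. Barriers are counted from the minimum at the reactant end of the path; unless something else is named they are given in electronic energy, in the gas phase, at B3LYP-D3(BJ)/def2-SVP. By bond order is meant the Wiberg bond order in the IAO basis.

How far along does the summit come? The transition state comes at 30% of the stretch of the path in which the bonds change. The calculation finds a barrier of 11.2 kcal/mol in electronic energy above the minimum at the reactant end of the path at B3LYP-D3(BJ)/def2-SVP in the gas phase. Beside it stands a barrier of 14.5 kcal/mol in electronic energy above the minimum at the reactant end of the path at ωB97M-V/def2-TZVP//B3LYP-D3(BJ)/def2-SVP in the gas phase. The blind forecast of 32.0 kcal/mol for the barrier in electronic energy above the minimum at the reactant end of the path at B3LYP-D3(BJ)/def2-SVP in the gas phase lies 20.8 kcal/mol over the calculated value. For the position of the transition state, the blind forecast that the transition state would be early does not hold: judged by how far the bond changes have come, the transition state is central.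

Do the two carbon-nitrogen bonds break one after the other? Each bond can be followed on its own through the stretch. C8-N7 is half changed at 36% of the stretch of the path in which the bonds change, and C6-N4 is half changed at 36% of that stretch. C8-N7 and C6-N4 are about equally far along at the transition state. Concerning the sequence, the blind forecast that C8-N7 would change before C6-N4 along the path does not hold: along the path C8-N7 and C6-N4 change together.

How many stages does the path have? The forecast that the path would run in one stage holds: the path runs in one stage.

Beyond the summit, what is left of C8-N7 and C6-N4? 49% into the stretch of the path in which the bonds change, the electronic energy at B3LYP-D3(BJ)/def2-SVP in the gas phase stands at 5.2 kcal/mol above the minimum at the reactant end of the path; C8-N7 is 2.06 Å long (bond order 0.30), C6-N4 is 2.05 Å long (0.30).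

And at the last point to look at, how do the same two bonds stand? 97% into that stretch the energy stands at -17.0 kcal/mol; C8-N7 is 2.50 Å long (bond order 0.06), C6-N4 is 2.52 Å long (0.05). The point at 97% of that stretch is not the path's end: its energy stands 14.1 kcal/mol above the minimum at the product end of the path. The calculation gives a reaction energy of -31.1 kcal/mol in electronic energy between the minima at the two ends of the path at B3LYP-D3(BJ)/def2-SVP in the gas phase.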